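Faced with `C[CH:9](N)[C:2](C)(C)[C:3](=O)O>>C[C:9](N)=[C:2](C)C.O=[CH:3]O`, the forecaster thought of a fragmentation that expels the carboxyl carbon along with a hydrogen. Some of this can be read off the drawing with no calculation at all. C9 carries the amino group, a methyl group and H9, while C2 carries two methyl groups and the carboxyl carbon C3. The C3-H9 bond forms, the C9-H9 bond breaks, the C2-C3 bond breaks, and C2-C9 rises to a double bond. The reacting atoms C9, H9, C3 and C2 form a ring of four atoms.

What should such a ring cost? The forecaster reasoned that the hydrogen would have to bridge two carbons, with poor overlap, and mistakenly took them to be bonded to each other, though C9 and C3 are joined only through C2. The forecaster expected a transfer of this kind to be costly. The amino group on C9 should soften the cost, since its lone pair could push into the developing C2-C9 double bond. The two methyl groups on C2 should help as the C2-C3 bond loosens, and the carbonyl of C3 should accept the hydrogen. The forecaster judged that these aids would leave the step probably uphill, because a strong carbon-carbon bond and a carbon-hydrogen bond both break. The transition state should therefore come late, with C2-C3 largely broken and C3-H9 on its way. From this the forecaster guessed a figure for the barrier, a stretched C2-C3 distance and a C3-H9 distance still longer than a finished bond.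

What has to be known before any of that can be weighed? One motion must connect the two ends. The optimised structure has a single imaginary frequency of 713i cm-1, and the path runs in one stage. Which bonds carry that mode? Of the stretching of the three forming and breaking bonds in the imaginary mode, C9-H9 makes up 74%. Of the stretching of the three forming and breaking bonds in the imaginary mode, C3-H9 makes up 23%, and of the stretching of the three forming and breaking bonds in the imaginary mode, C2-C3 makes up 3%.

Then comes the height of the climb. Energies are given in electronic energy at M06-2X/def2-TZVP//B3LYP-D3(BJ)/def2-SVP in the gas phase, unless something else is named, and a barrier is counted from the minimum at the reactant end of the path. How much does the height depend on the method? With the saddle point and the minima on both sides kept as optimised at B3LYP-D3(BJ)/def2-SVP, the barrier in electronic energy above the minimum at the reactant end of the path in the gas phase comes to 67.2 kcal/mol at B3LYP-D3(BJ)/def2-SVP, 70.5 kcal/mol at ωB97M-V/def2-TZVP and 71.2 kcal/mol at M06-2X/def2-TZVP. The blind forecast of 62.0 kcal/mol for the barrier in electronic energy above the minimum at the reactant end of the path at M06-2X/def2-TZVP//B3LYP-D3(BJ)/def2-SVP in the gas phase was 9.2 kcal/mol too low. And what lies at the far end of the climb? The calculation arrives at a reaction energy in electronic energy between the minima at the two ends of the path at M06-2X/def2-TZVP//B3LYP-D3(BJ)/def2-SVP in the gas phase that comes to 19.8 kcal/mol.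

The geometry has to be asked about one bond at a time, and the carbon skeleton comes next. The bond between the two carbons starts from a C2-C3 distance of 1.53 Å at the reactant end of the path and stands at a C2-C3 distance of 1.59 Å at the transition state. The forecast of 2.15 Å for C2-C3 was 0.56 Å too long. What about the new partner of the hydrogen? The computed geometries have a C3-H9 distance of 1.11 Å at the product end of the path and a C3-H9 distance of 1.25 Å at the transition state. The forecast of 1.40 Å for C3-H9 was 0.15 Å too long. And its old partner? The optimised structures have a C9-H9 distance of 1.11 Å at the reactant end of the path and a C9-H9 distance of 1.87 Å at the transition state. C3-H9 at the transition state, 1.25 Å, is shorter than C9-H9, 1.87 Å.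

How far has each bond come? For that question, by bond order is meant the Wiberg bond order in the IAO basis, by charge the IAO charge, at B3LYP-D3(BJ)/def2-SVP. Around the hydrogen the calculation shows a C3-H9 bond order of 0.67 at the transition state and a C9-H9 bond order of 0.16. The carbon frame shows a C2-C3 bond order of 0.83 and a C2-C9 bond order of 0.97.

What of the atoms that exchange the hydrogen? The calculation pairs H9 with a charge of 0.10 e at the reactant end of the path with H9 with a charge of -0.04 e at the transition state. For the carbon that gives it up, the pair is C9 with a charge of 0.02 e at the reactant end of the path and C9 with a charge of 0.27 e at the transition state. For the carbon that receives it, the pair is C3 with a charge of 0.52 e at the reactant end of the path and C3 with a charge of 0.37 e at the transition state.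

And the sequence of events? Along the path C9-H9 changes before C2-C3, and along the path C9-H9 and C3-H9 change together. Bond orders can put a figure on each of these changes. C3-H9 has covered 76% of the way to its product bond order at the transition state, and C9-H9 has covered 83% of the way to its product bond order. C2-C3 has covered 11% of the way to its product bond order. On average the three forming and breaking bonds stand at 57% of their change in bond order. The blind forecast that the transition state would be late does not hold: the transition state is central.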